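Take the bonds to be made and broken in `O=C(C(F)(F)F)[C:5]#[N+:2][S-:8].C[C:4](C)=[CH:7]CC#N>>C[C:4]1(C)[S:8][N:2]=[C:5](C(=O)C(F)(F)F)[C@H:7]1CC#N`. C5-C7 and S8-C4 are the two new bonds, and both form in the same step. Nothing breaks outright: C7-C4 drops to a single bond, and C5-N2 goes from a triple bond as drawn to a double bond as drawn.

Now read the partners one at a time. On the left stands `O=C([C:5]#[N+:2][S-:8])C(F)(F)F`, a nitrile sulfide: a chain of three atoms, C5, N2 and S8, with a formal plus on N2 and a formal minus on S8. C5 carries the trifluoroacetyl group, a ketone carbonyl with a trifluoromethyl group on it. The other partner is `C[C:4](C)=[CH:7]CC#N`, an alkene whose double bond is C7-C4. C4 carries two methyl groups; C7 carries one hydrogen and a methylene bearing a cyano group.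

Next, join the ends. The ends of the chain, C5 and S8, meet the two alkene carbons: C5 takes C7 and S8 takes C4. So S8 ends up on the carbon with the two methyl groups, and C5 on the carbon with the cyanomethyl arm. C4, S8, N2, C5 and C7 then make a ring of five atoms as drawn. The formal charges are gone in the product, `C[C:4]1(C)[S:8][N:2]=[C:5](C(=O)C(F)(F)F)[C@H:7]1CC#N`, where N2 is neutral, doubly bonded to C5 and singly bonded to sulfur. The trifluoroacetyl group comes through unchanged, and the cyano group on the arm keeps its triple bond. Of the two carbon-nitrogen triple bonds on the left of the arrow, C5-N2 is the one that changes. C7 has become a stereocentre, bearing hydrogen, the cyanomethyl arm, C5 and C4, and the product is drawn as one configuration. Every atom of both partners is in the product, with no by-product.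

How high is the barrier to this ring closure?

Each number in a solvent rests on single points at the gas-phase geometries, in electronic energy at B3LYP-D3(BJ)/def2-SVP, and is set against the gas phase; the barrier is counted from the complex of the two partners; up to 0.5 kcal/mol counts as about the same. For this step the calculation finds a barrier of 11.2 kcal/mol in the gas phase. In the conductor-like model acetonitrile lowers the barrier by 1.9 kcal/mol and toluene lowers it by 1.0 kcal/mol. In SMD acetonitrile lowers the barrier by 1.3 kcal/mol and toluene raises it by 0.3 kcal/mol: the second counts as about the same as in the gas phase. Between the conductor-like model and SMD the barrier differs most for toluene: by 1.3 kcal/mol, SMD's being the higher. By charge is meant the IAO charge. The labelled atoms are C5, N2 and S8 of the nitrile sulfide and C4 and C7 of the alkene as drawn: at them C5-C7 and S8-C4 form, C7-C4 drops to a single bond and C5-N2 goes from a triple to a double bond. The labelled atoms bear 0.12 e more charge, whatever its sign, at the transition state than at the reactant end of the path. Of every 100 steps computed alike whose labelled atoms bear over 0.10 e more charge, signs aside, at the transition state, acetonitrile in the conductor-like model lowers the barrier in 62, leaves it about the same in 21 and raises it in 17: this step is one of the 62 with the lower barrier; in SMD acetonitrile lowers this step's barrier.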